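Notes to self on the hydroxide elimination from bromocyclopentane. What the forecaster could see: the drawn structures, the list of bonds that change, the method and the medium, and the fact that the anti path was the one asked about. What it could not see: any number from the calculation.

The reaction as drawn is `[OH-:6].C1C[C@H:4]([Br:1])[CH2:2]C1>>[OH2:6].[Br-:1].C1C[CH:4]=[CH:2]C1`. Reading it off: O6-H2 forms, H2-C2 breaks and C4-Br1 breaks, and the ring carbons C2 and C4 end up joined by a double bond in the product `[CH:2]1=[CH:4]CCC1`. The other products are `[OH2:6]` and `[Br-:1]`. For naming, partner A is `[OH-:6]`, which bears O6, and partner B is `[Br:1][CH:4]1CCC[CH2:2]1`, which bears Br1, C2, H2 and C4.

Now the reasoning of the forecast, kept short. The forecaster reasoned that a very strong base and a good leaving group on a secondary carbon should keep the barrier moderate. It reasoned that spreading the charge of the base over the transition state would add some cost relative to the complex. The forecaster thought the strong base would push the proton transfer slightly in front of the loss of bromide. It also reasoned that an unactivated carbon could not carry negative charge well, so the changes should stay fairly synchronous. From this the forecaster pictured the proton a little past the midpoint of its transfer, with the two bonds to it expected to be close to each other in length. The transition state as a whole was expected to be central.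

On to the optimised saddle point, geometry before energy. The proton starts with H2-C2 at 1.11 Å at the reactant end of the path, and the saddle point has H2-C2 at 1.23 Å at the transition state. On that carbon-hydrogen distance, the forecast of 1.32 Å for H2-C2 was 0.09 Å too long, which counts as a hit. The new bond to oxygen comes next: the structure shows O6-H2 at 1.51 Å, to be set beside O6-H2 at 0.97 Å at the product end of the path. The blind forecast of 1.28 Å for O6-H2 at the transition state was 0.23 Å too short. For the leaving group I note C4-Br1 at 2.03 Å at the reactant end of the path and C4-Br1 at 2.40 Å at the transition state.

How far along is each bond? Convention to remember: charges are IAO charges and bond orders are Wiberg bond orders in the IAO basis, at B3LYP-D3(BJ)/ma-def2-SVP (with p functions on hydrogen). In bond-order terms, O6-H2 has made 28% of its change in bond order at the transition state, and H2-C2 has made 32% of its change in bond order. For the bond to bromine, C4-Br1 has made 43% of its change in bond order. By this measure the loss of bromide is ahead, so the guess that the proton transfer would be slightly in front does not hold. The ring bond shows a C2-C4 bond order of 1.22. Averaged, the three forming and breaking bonds have made 34% of their change in bond order on average, and the calculation assigns a synchronicity of 0.88 at the transition state. As for the course of the path, along the path the bonds change in one stage. Where the saddle point lies: the blind forecast that the transition state would be central does not hold: the saddle point is early.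

Charge bookkeeping, reactant end against saddle point for the same atom. Bromine goes from Br1 with a charge of -0.20 e at the reactant end of the path to Br1 with a charge of -0.57 e at the transition state. Oxygen goes from O6 with a charge of -1.27 e at the reactant end of the path to O6 with a charge of -1.07 e at the transition state. Between the fragments, partner A has given up 0.24 e of charge at the transition state.

Finally the energies. Convention for these notes: the level is ωB97M-V/def2-TZVP//B3LYP-D3(BJ)/ma-def2-SVP (with p functions on hydrogen) in a conductor-like polarizable continuum model of acetonitrile and the energies are given in electronic energy, unless something else is named; a barrier is counted from the complex of the two partners; the geometries were optimised in that medium too. The step ends with a reaction energy of -44.2 kcal/mol in electronic energy between the minima at the two ends of the path at ωB97M-V/def2-TZVP//B3LYP-D3(BJ)/ma-def2-SVP (with p functions on hydrogen) in a conductor-like polarizable continuum model of acetonitrile. Worth keeping the spread over functionals in view: keeping the structures of the saddle point and of the minima on both sides as B3LYP-D3(BJ)/ma-def2-SVP (with p functions on hydrogen) gave them, the barrier in electronic energy above the complex of the two partners in a conductor-like polarizable continuum model of acetonitrile is 6.9 kcal/mol at B3LYP-D3(BJ)/ma-def2-SVP (with p functions on hydrogen), 4.3 kcal/mol at B3LYP-D3(BJ)/def2-TZVP, 5.4 kcal/mol at PBE0-D3(BJ)/def2-TZVP, 8.8 kcal/mol at ωB97X-D/def2-TZVP and 9.4 kcal/mol at ωB97M-V/def2-TZVP. Against the last of these values, the blind forecast of 14.0 kcal/mol for the barrier in electronic energy above the complex of the two partners at ωB97M-V/def2-TZVP//B3LYP-D3(BJ)/ma-def2-SVP (with p functions on hydrogen) in a conductor-like polarizable continuum model of acetonitrile was 4.6 kcal/mol too high.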